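`FC(F)(F)[C:6]([CH:8]=[CH2:7])=[O:3].C1CO[CH:5]=[CH:2]C1`

The forecaster thought of a ring closure in which one molecule brings four atoms and the other brings two. As drawn, C7-C5 forms and O3-C2 forms, and a new six-membered ring stands in the product `FC(F)(F)[C:6]1=[CH:8][CH2:7][C@@H:5]2OCCC[C@@H:2]2[O:3]1`. To name the two molecules: partner A is `[CH2:7]=[CH:8][C:6](=[O:3])C(F)(F)F`, which bears O3, C6, C7 and C8, and partner B is `[CH:2]1=[CH:5]OCCC1`, which bears C2 and C5.

What did the structures suggest about the polarity of the two molecules? The forecaster reasoned that the trifluoromethyl group would pull electron density out of partner A. It reasoned that the ring oxygen of partner B would push electron density toward C2, the carbon that bears no oxygen.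

What would that mean for the way the ends are joined here? The forecaster argued that the donating and accepting ends would be unmatched in this orientation, because C2 goes to O3 and the oxygen-bearing C5 goes to C7. The forecaster concluded that the two new bonds should be of like length at the saddle point, and that the carbon-carbon contact should be the longer of the two.

How high a climb, and where on the path? The forecaster expected a barrier raised by the unmatched ends. The forecaster pictured a transition state of central position, with the new bonds expected to be advanced while the three double bonds would be only partly converted.

Now to the optimised saddle point, where the reacting atoms form a ring of six atoms in the endo arrangement. It shows a single imaginary frequency of 554i cm-1. The carbon-carbon contact comes out as a C7-C5 distance of 1.98 Å at the transition state. On that distance, the forecast of 2.14 Å for C7-C5 was 0.16 Å too long.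

The next question is the contact from oxygen to carbon. The same structure has an O3-C2 distance of 2.23 Å. The forecast of 2.02 Å for O3-C2 was 0.21 Å too short. The guess that the carbon-carbon contact would be the longer of the two does not hold: it is the shorter.

How is the motion across the saddle point shared between these two contacts? In the calculation, of the stretching of the two forming bonds in the imaginary mode, C7-C5 makes up 81%.

How far have the bonds changed at that point? A word on the measures is needed: the bond orders are of Wiberg's kind, in the IAO basis and the charges are IAO charges, at B3LYP-D3(BJ)/def2-SVP. By these measures C7-C5 stands at 50% of its change in bond order at the transition state, and O3-C2 stands at 30% of its change in bond order. The calculation also finds that the two forming bonds have made 40% of their change in bond order on average. As to where the saddle point lies on the path, the blind forecast that the transition state would be central does not hold: the saddle point is early.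

Does charge pass between the two molecules? At the same geometry, partner B has given up 0.27 e of charge at the transition state. The orbital energies of the separate molecules can be set beside this: the gap from the HOMO of partner A to the LUMO of partner B at B3LYP-D3(BJ)/def2-SVP, 8.8 eV, is larger than the gap from the HOMO of partner B to the LUMO of partner A at B3LYP-D3(BJ)/def2-SVP, 3.3 eV.

What remains is the height of the climb. For the energies a convention applies: unless something else is named, an energy here is an electronic energy at ωB97M-V/def2-TZVP on geometries from B3LYP-D3(BJ)/def2-SVP in the gas phase, and a barrier is counted from the separated molecules. The reaction as a whole comes with a -29.5 kcal/mol reaction energy in electronic energy between the separate, relaxed molecules of the two sides at ωB97M-V/def2-TZVP//B3LYP-D3(BJ)/def2-SVP in the gas phase. The saddle point stands for a 23.6 kcal/mol barrier in electronic energy above the separated molecules at ωB97M-V/def2-TZVP//B3LYP-D3(BJ)/def2-SVP in the gas phase. Set against this number, the blind forecast of 24.0 kcal/mol for the barrier in electronic energy above the separated molecules at ωB97M-V/def2-TZVP//B3LYP-D3(BJ)/def2-SVP in the gas phase was 0.4 kcal/mol too high, which counts as a hit.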